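Notes to self on `Brc1ccc(/[CH:2]=[CH:6]\[CH2:4][O:3][CH:7]=[CH2:9])cc1>>Brc1ccc([C@@H:2]([CH2:9][CH:7]=[O:3])[CH:6]=[CH2:4])cc1`. Reading the drawing: C2 carries the para-bromophenyl ring and is double-bonded to C6 with cis geometry. C6 is attached to the methylene C4, and C4 hangs on the ether oxygen O3. O3 in turn bears the vinyl group made of C7 and C9. C9-C2 forms and O3-C4 breaks. C7-O3 rises to a double bond, giving the aldehyde. C4-C6 rises to a double bond, giving the new vinyl group. C9-C7 drops to a single bond, and C6-C2 drops to a single bond. At the transition state the reacting atoms form a ring of six atoms, a chair.

The forecaster reasoned that the aryl ring would give up its conjugation with the alkene once C2 turns tetrahedral. It reasoned that the payoff from making a carbonyl group should shrink for that reason, so the reaction was expected to stay energy-releasing but less so than for a simple allyl vinyl ether. The forecaster thought the bromine should change little. The forecaster argued that the cis alkene would push the aryl group into a pseudo-axial position of the chair and that this should raise the barrier somewhat. It thought that delocalisation of radical-like character at C2 into the ring might partly offset that. The forecaster concluded that the barrier should lie somewhat above the unsubstituted parent case.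

Convention for everything below: what follows is electronic energy at ωB97M-V/def2-TZVP on geometries from B3LYP-D3(BJ)/def2-SVP in the gas phase wherever nothing else is named, with each barrier counted from the reactant at its lowest located minimum. The saddle point comes with a 36.2 kcal/mol barrier in electronic energy above the reactant at its lowest located minimum at ωB97M-V/def2-TZVP//B3LYP-D3(BJ)/def2-SVP in the gas phase. The blind forecast of 30.0 kcal/mol for the barrier in electronic energy above the reactant at its lowest located minimum at ωB97M-V/def2-TZVP//B3LYP-D3(BJ)/def2-SVP in the gas phase lies 6.2 kcal/mol under the calculated value. On the energy balance of the two sides, the blind forecast of -13.0 kcal/mol for the reaction energy in electronic energy between the separate, relaxed molecules of the two sides at ωB97M-V/def2-TZVP//B3LYP-D3(BJ)/def2-SVP in the gas phase lies 2.7 kcal/mol over the calculated value.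

Now the same saddle point in other kinds of energy. With vibrations in their ground state counted, going from electronic energy to electronic energy with zero-point energy at B3LYP-D3(BJ)/def2-SVP in the gas phase lowers the barrier, counted from the reactant at its lowest located minimum, by 1.9 kcal/mol. The enthalpy of activation is the difference in heat content between saddle point and reactant, meaning electronic energy plus zero-point and thermal terms. For it, going from electronic energy to enthalpy at B3LYP-D3(BJ)/def2-SVP in the gas phase lowers the barrier, counted from the reactant at its lowest located minimum, by 2.1 kcal/mol. The next kind is a 35.1 kcal/mol barrier in free energy (harmonic, 1 atm) above the reactant at its lowest located minimum at ωB97M-V/def2-TZVP//B3LYP-D3(BJ)/def2-SVP in the gas phase. Treating the low modes differently and changing the standard state leaves me with a 34.8 kcal/mol barrier in free energy (low modes after Grimme, 1 M) above the reactant at its lowest located minimum at ωB97M-V/def2-TZVP//B3LYP-D3(BJ)/def2-SVP in the gas phase.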